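Question: which bonds are made and broken in `CC[n:1]1[n:8][c:5](C(F)F)[o:7][c:2]1=O>>CC[N-:1][N+:8]#[C:5]C(F)F.O=[C:2]=[O:7]`, and how high is the barrier of the step?

As drawn, from left to right, this step is a loss of carbon dioxide from a 1,3,4-oxadiazol-2(3H)-one to a nitrile imine.

C5-O7 and N1-C2 are the two bonds that break, and no bond forms between atoms that were apart. The reactant is a five-membered ring that runs from N1 through N8, C5, O7 and C2 back to N1. N1 bears an ethyl group and C5 bears a difluoromethyl group. C2 is a carbonyl carbon, with its exocyclic oxygen, set between N1 and O7. N8 bears no substituent.

Cutting the two bonds opens the ring and splits it into two molecules. O7 departs with C2, and C2-O7 rises to a double bond, giving carbon dioxide with C2 at its centre. The other product is the open chain of N1, N8 and C5. C5-N8 is a triple bond there, and C5 bears the difluoromethyl group and nothing else. N8 carries a formal positive charge, and N1, with its ethyl group, a formal negative charge.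

On geometries from B3LYP-D3(BJ)/def2-SVP throughout: electronic energies in the gas phase, with barriers from the reactant at its lowest located minimum.

-0.1 kcal/mol: by so much this step's barrier moves from B3LYP/def2-SVP, 59.1 kcal/mol, to B3LYP-D3(BJ)/def2-SVP, 59.0 kcal/mol.

In its class 111 steps are computed alike, median move +0.1 kcal/mol; eight of ten are found in the span from -0.3 kcal/mol to +0.2 kcal/mol: this step lies inside that span.

Little comes from the class's median move, +0.1 kcal/mol, so look to the allowance; the barrier at B3LYP-D3(BJ)/def2-SVP of a next step computed alike is estimated by its barrier at B3LYP/def2-SVP with the class's median added, give or take 0.4 kcal/mol: in eight of ten cases or more a counted step stayed within the allowance.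

Before anything is added, this step's two barriers stand 0.1 kcal/mol apart; the class's median added gives a sum of 59.2 kcal/mol, 0.2 kcal/mol away: within the allowance; for this one step adding the median widens the miss.

The 111 steps counted include this step.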